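`[CH:1]#[CH:9].c1coc([S:5][OH:4])c1>>c1coc([S@@:5]([CH:9]=[CH2:1])=[O:4])c1`

`[CH:1]#[CH:9].c1cncc([S:5][OH:4])c1>>c1cncc([S@:5]([CH:9]=[CH2:1])=[O:4])c1`

Each of the two reactions drawn here, read from left to right, is a syn addition of a sulfenic acid to an alkyne over five centres, giving the vinyl sulfoxide.

One swap separates the two drawings: the 2-furyl member has a 2-furyl ring on S5, and the 3-pyridyl member has a 3-pyridyl ring on S5. Everything else is drawn identically, except for the configuration at S5 in the products, which is arbitrary, since each reaction gives both enantiomers. The ring is bonded directly to S5, an atom that gains a bond here, and it stays on that sulfur from start to end. The furan ring has five atoms, four carbons and one oxygen; its point of attachment is the carbon next to that oxygen. The pyridine ring has six atoms, five carbons and one nitrogen; one carbon stands between its point of attachment and that nitrogen.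

Partners, for both members: the alkyne is plain acetylene, C1 triple-bonded to C9, with one hydrogen on each. The other molecule is the sulfenic acid, with S5 singly bonded to O4 and O4 carrying H4. Bond changes, also shared: C9-S5 forms, C1-H4 forms, O4-H4 breaks. The products are vinyl sulfoxides. S5 holds the ring, C9 of the vinyl group and O4, now drawn with a double bond to sulfur. C1-C9 is drawn double, and C1 is the methylene end, with the former H4 as one of its two hydrogens.

For either member a barrier is the height above the separated molecules; the numbers compared are electronic energies in the gas phase; a gap is called only where it is larger than 1.0 kcal/mol; no structure is optimised anew for either level: the geometries are those of B3LYP-D3(BJ)/def2-SVP.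

The 2-furyl member's barrier stands at 16.8 kcal/mol and the 3-pyridyl member's at 13.1 kcal/mol at B3LYP/def2-SVP: the two lie 3.7 kcal/mol apart, and the 3-pyridyl member has the lower barrier.

At B3LYP-D3(BJ)/def2-SVP the calculation gives 12.0 kcal/mol for the 2-furyl member and 8.1 kcal/mol for the 3-pyridyl member: the 3-pyridyl member has the lower barrier, by 3.9 kcal/mol.

The barriers move by -4.8 kcal/mol for the 2-furyl member and by -5.0 kcal/mol for the 3-pyridyl member between B3LYP/def2-SVP and B3LYP-D3(BJ)/def2-SVP; taken as the 3-pyridyl member's barrier less the 2-furyl member's, the gap is -3.7 kcal/mol at B3LYP/def2-SVP and -3.9 kcal/mol at B3LYP-D3(BJ)/def2-SVP, a move of 0.2 kcal/mol.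

Taking the counted pairs of the class together, 274 pairs of 197 reactions, by size, the median move is 6.4 kcal/mol for a barrier and 0.5 kcal/mol for a gap, and eight gaps of ten move by 1.0 kcal/mol or less; 125 of the pairs have a gap that is called at B3LYP/def2-SVP: at B3LYP-D3(BJ)/def2-SVP the order is kept in 93 of these, turned round in 1 and too close to call in 31; the count takes in this pair too.

Where a further pair of the class comes in, the gap at B3LYP/def2-SVP stands for the gap at B3LYP-D3(BJ)/def2-SVP, give or take 1.0 kcal/mol in eight cases of ten; against a gap's 0.5 kcal/mol, a barrier's own median move is 6.4 kcal/mol: twice as much or more; how true either level is lies outside these numbers.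

With 0.2 kcal/mol, the move of this pair's gap lies within the allowance of 1.0 kcal/mol; and the order stands: the lower barrier is the 3-pyridyl member's at B3LYP/def2-SVP and at B3LYP-D3(BJ)/def2-SVP.

How often such an estimate holds was counted on some computed cases of the class; for further cases it may hold less often.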